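Notes to self on what "the barrier" means for this cycloaddition. Start from the drawings: `CC(=O)[CH:5]=[N+:4]=[N-:6].CS[CH:3]=[CH2:8]>>CS[C@H:3]1[C@H:5](C(C)=O)[N:4]=[N:6][CH2:8]1`. In `CC(=O)[CH:5]=[N+:4]=[N-:6]` the carbon C5 carries an acetyl group and a hydrogen, and is joined to N4, which is joined to the terminal N6. In `CS[CH:3]=[CH2:8]` the carbon C3 carries the methylthio group, and C8 is a plain methylene end. C5-C3 forms and N6-C8 forms, so a ring of five atoms closes: C3, C5, N4, N6, C8. C3-C8 and C5-N4 each drop to a single bond. The product `CS[C@@H]1CN=N[C@H]1C(C)=O` has the acetyl and methylthio groups on neighbouring ring carbons.

What would one guess from that alone? The forecaster reasoned that two new sigma bonds are bought with two pi bonds, so the step should release plenty of energy. It reasoned that some conjugation between acetyl and diazo unit would be given up, which should trim that release somewhat. For the barrier, the forecaster argued that the methylthio group would direct C8 toward C5. The pairing asked about would then be the electronically poorer one, so the barrier should sit somewhat above the best additions of this kind. The forecaster thought that the carbonyl conjugation would stabilise the dipole and should add a bit on top.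

Now the convention for the energies: unless something else is named, an energy here is an electronic energy at ωB97M-V/def2-TZVP on geometries from B3LYP-D3(BJ)/def2-SVP in the gas phase, and a barrier is counted from the separated molecules. With that fixed, the calculation gives a barrier of 19.8 kcal/mol in electronic energy above the separated molecules at ωB97M-V/def2-TZVP//B3LYP-D3(BJ)/def2-SVP in the gas phase. On the barrier, the blind forecast of 16.0 kcal/mol for the barrier in electronic energy above the separated molecules at ωB97M-V/def2-TZVP//B3LYP-D3(BJ)/def2-SVP in the gas phase came out 3.8 kcal/mol too low. For the whole step the calculation gives a reaction energy of -31.4 kcal/mol in electronic energy between the separate, relaxed molecules of the two sides at ωB97M-V/def2-TZVP//B3LYP-D3(BJ)/def2-SVP in the gas phase. On that one, the blind forecast of -31.0 kcal/mol for the reaction energy in electronic energy between the separate, relaxed molecules of the two sides at ωB97M-V/def2-TZVP//B3LYP-D3(BJ)/def2-SVP in the gas phase came out 0.4 kcal/mol too high, which counts as a hit.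

Next question: from where is the barrier counted? The two partners form a complex, and from that zero the calculation gives a barrier of 26.7 kcal/mol in electronic energy above the complex of the two partners at ωB97M-V/def2-TZVP//B3LYP-D3(BJ)/def2-SVP in the gas phase. At the level of the geometry itself, counted from the complex of the two partners the barrier in electronic energy at B3LYP-D3(BJ)/def2-SVP in the gas phase is 10.2 kcal/mol higher than counted from the separated molecules. The depth of the complex is no sharp number here: in a double-zeta basis close partners borrow each other's basis functions, and that lowers both the complex and the transition state by a few kcal/mol against the separated molecules.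

Then the level of theory, with the geometry kept as it is: the same saddle point gives a barrier in electronic energy above the separated molecules in the gas phase of 15.7 kcal/mol at B3LYP-D3(BJ)/def2-SVP, 16.5 kcal/mol at ωB97M-V/def2-SVP, 22.5 kcal/mol at ωB97X-D/def2-TZVP and 19.8 kcal/mol at ωB97M-V/def2-TZVP. Against the geometry's own level, the calculation says that going from B3LYP-D3(BJ)/def2-SVP to ωB97M-V/def2-SVP//B3LYP-D3(BJ)/def2-SVP, in electronic energy in the gas phase, moves the barrier by 0.8 kcal/mol, which counts as about the same. By the same comparison, going from B3LYP-D3(BJ)/def2-SVP to ωB97X-D/def2-TZVP//B3LYP-D3(BJ)/def2-SVP, in electronic energy in the gas phase, raises the barrier by 6.9 kcal/mol.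

The medium comes at the end of these notes. According to the calculation, going from the gas phase to a conductor-like polarizable continuum model of toluene at B3LYP-D3(BJ)/def2-SVP, in electronic energy, raises the barrier by 1.1 kcal/mol. With the other continuum, going from the gas phase to a conductor-like polarizable continuum model of acetonitrile at B3LYP-D3(BJ)/def2-SVP, in electronic energy, raises the barrier by 2.0 kcal/mol.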